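Picture what the forecaster had on the desk: two drawn molecules, the list of bonds that change, and the question. What was missing? Every number of the calculation. You start from the same place. To fix the names, partner A is `[CH2:9]=[N+:8](C)[N-:1]C(=O)OC`, which bears N1, N8 and C9, and partner B is `C[C:4]#[C:5]CC`, which bears C4 and C5. In partner A the methylene carbon C9 is doubly bonded to the positively charged, methylated N8, and N8 is bonded to the negatively charged N1, which bears the ester group. Partner B is an internal alkyne with a methyl group on C4 and an ethyl group on C5. C9-C5 forms and N1-C4 forms, so a five-membered ring closes, and the product is `CCC1=C(C)N(C(=O)OC)N(C)C1`.

How did the reasoning run from there? The forecaster reasoned that the ester group would spread out the negative charge on N1 and make that nitrogen a weaker nucleophile. The forecaster thought that the positive N8 would make C9 strongly electrophilic. It expected the main orbital interaction to be the filled alkyne orbital giving into the empty orbital of the dipole, with the greatest weight on C9. From this the forecaster inferred that the carbon-carbon contact should be the tighter one at the saddle point. It also reasoned that carbon-nitrogen bonds should form from greater separations, which is mistaken as a general rule, since they are intrinsically shorter than carbon-carbon bonds; on its premise, the difference between the two distances was expected to be visible but moderate. On the position, the forecaster argued that an exothermic ring closure should put the transition state roughly midway. For the barrier, the forecaster judged that an unactivated alkyne, substituted at both ends and forced to bend, should be harder to add to than an activated one.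

Now the calculation, and geometry comes before energy. The optimised saddle point has C9-C5 measuring 2.19 Å at the transition state; the forecast of 2.18 Å for C9-C5 came out 0.01 Å too short, which counts as a hit. What about the other contact? There you find N1-C4 measuring 2.40 Å, and the forecast of 2.40 Å for N1-C4 came out exactly right, which counts as a hit.

How far have the bonds come at that geometry? A convention is needed here: by bond order is meant the Wiberg bond order in the IAO basis, by charge the IAO charge, at B3LYP-D3(BJ)/def2-SVP. With that settled, C9-C5 has made 32% of its change in bond order at the transition state, and N1-C4 has made 20% of its change in bond order. In the computed structure the two forming bonds have made 26% of their change in bond order on average. Turning to where the saddle point lies on the path: the blind forecast that the transition state would be central does not hold: the saddle point is early.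

Only the height of the climb is left. For the energies, barriers are counted from the separated molecules; unless something else is named they are given in enthalpy, in the gas phase, at ωB97M-V/def2-TZVP//B3LYP-D3(BJ)/def2-SVP. The climb comes out as a 9.1 kcal/mol barrier in enthalpy above the separated molecules at ωB97M-V/def2-TZVP//B3LYP-D3(BJ)/def2-SVP in the gas phase. The blind forecast of 21.0 kcal/mol for the barrier in enthalpy above the separated molecules at ωB97M-V/def2-TZVP//B3LYP-D3(BJ)/def2-SVP in the gas phase came out 11.9 kcal/mol too high.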